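`N[C:6](N)=[CH:4][CH2:8][OH:7]`

The bonds that have to be made and broken, C6-O7 and C8-O7, are read from the drawn reaction `N[C:6](N)=[CH:4][CH2:8][OH:7]>>N[C:6](N)([OH:7])[CH:4]=[CH2:8]`. A carbon-oxygen bond forms, a carbon-oxygen bond breaks, a carbon-carbon single bond becomes a double bond and a carbon-carbon double bond becomes a single bond: this pattern the step shares with the other members of its class, steps that start from one molecule, all from two public data sets, all recomputed at one level. The sorting looks at the changing bonds and at which of them share an atom, at nothing beyond in the molecule; the members hold up to 10 non-hydrogen atoms. The reactant is an allyl alcohol, an open chain of three carbons with a hydroxyl group at one end and two amino groups at the other. C6 carries the two amino groups and is doubly bonded to C4, which bears one hydrogen. C4 is singly bonded to C8, a methylene carbon, and C8 carries the hydroxyl group whose oxygen is O7. Four reacting atoms take part: the three chain carbons and O7. C8-O7 breaks and C6-O7 forms, which places the hydroxyl group on the other end of the chain. C6-C4 drops to a single bond, and C8-C4 rises to a double bond. At the saddle point, C6, C4, C8 and O7 form a ring of four atoms. In the product, C6 is a saturated carbon bearing O7 beside its two amino groups, and C8 is a terminal methylene carbon doubly bonded to C4. The two barriers told here count from the minimum at the reactant end of the path; in this class one molecule passes through the saddle point; all at B3LYP-D3(BJ)/def2-SVP in the gas phase, the geometries and harmonic frequencies too. To the electronic barrier is added the change in zero-point energy, the energy that a molecule's vibrations keep even at absolute zero. This step's barrier: 56.9 kcal/mol in electronic energy, 53.8 kcal/mol with zero-point energy; the correction is -3.1 kcal/mol. The class is counted over 284 steps: their median correction is -2.5 kcal/mol, and four in five of them fall between -3.2 kcal/mol and -1.6 kcal/mol; the step told here lies inside that range. To estimate a further step of this class, take 2.5 kcal/mol off its electronic barrier and expect to be within 0.9 kcal/mol, as for at least four in five counted steps. Checked on this step itself: 54.4 kcal/mol from the rule, 53.8 kcal/mol from the calculation, a distance of 0.6 kcal/mol, inside the margin.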